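`[H]/[N:5]=[C:1]([C:3](=O)O)/[C:8](C)=[CH:6]\O`

The forecaster thought at once of a shift of the carboxyl carbon C3 across a three-carbon unit. That thought starts from the drawn structures. In the reactant `[H]/[N:5]=[C:1]([C:3](=O)O)/[C:8](C)=[CH:6]\O` the carboxyl carbon C3 is attached to the imine carbon C1, which is joined through C8 to the enol carbon C6. In the product `C[C:8]([CH:6](O)[C:3](=O)O)=[C:1]=[NH:5]` the same carboxyl group stands on C6, which now carries a hydroxyl group, a hydrogen and the acid, while C1 lies between C8 and N5 with a double bond drawn to each. C3-C1 breaks and C3-C6 forms in the same step.

The forecaster reasoned that a thermal migration of a carbon group of this kind would be disfavoured by orbital symmetry. It reasoned that the migrating acid carbon could offer little assistance of its own, so the barrier was expected to lie above that of an ordinary pericyclic step. Some relief was expected from the substituents. The forecaster pictured the hydroxyl group pushing electron density toward C6, mistaking that carbon for the enol's nucleophilic end, which is C8, and on this premise it thought that C3 could accept that density in a bridged arrangement. The imine nitrogen was thought to take up the electron pair released at C1. In the forecaster's view these effects would reduce the cost and would still leave the step difficult. The forecaster judged that such a barrier should go with a transition state of near-symmetric bond lengths, and it expected the forming bond to be the longer of the two. The position of the saddle point along the path was guessed to be central.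

The geometry comes before the energy. The breaking bond starts from C3-C1 measuring 1.52 Å at the reactant end of the path, and the optimised saddle point has C3-C1 measuring 1.96 Å at the transition state. The forecast of 2.05 Å for C3-C1 was 0.09 Å too long, which counts as a hit. For the new bond the same structure shows C3-C6 measuring 2.16 Å, on the way to C3-C6 measuring 1.52 Å at the product end of the path. On this second distance, the blind forecast of 2.15 Å for C3-C6 at the transition state was 0.01 Å too short, which counts as a hit.

How much bonding these distances carry is a question for the bond orders; charges are IAO charges and bond orders are Wiberg bond orders in the IAO basis, at B3LYP-D3(BJ)/def2-SVP. At the saddle point the calculation finds a bond order of 0.42 for C3-C1 at the transition state and a bond order of 0.34 for C3-C6. The chain that C3 crosses shows a bond order of 1.51 for C1-C8 and a bond order of 1.16 for C8-C6. Expressed as progress, on average the two forming and breaking bonds stand at 47% of their change in bond order. As to where the saddle point lies, the blind forecast that the transition state would be central holds: the saddle point is central.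

The cost of reaching this structure remains. For the energies, the level is ωB97M-V/def2-TZVP//B3LYP-D3(BJ)/def2-SVP in the gas phase and the energies are given in electronic energy, unless something else is named; a barrier is counted from the minimum at the reactant end of the path. The climb from the reactant minimum comes out as a barrier of 88.2 kcal/mol in electronic energy above the minimum at the reactant end of the path at ωB97M-V/def2-TZVP//B3LYP-D3(BJ)/def2-SVP in the gas phase. The blind forecast of 46.0 kcal/mol for the barrier in electronic energy above the minimum at the reactant end of the path at ωB97M-V/def2-TZVP//B3LYP-D3(BJ)/def2-SVP in the gas phase was 42.2 kcal/mol too low.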